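Take the reactant, `CO[C@H:8]1[C:4](=O)[CH:3]=[C:1]1C1CCCC1`, and read its groups off with me. What sits on the ring? C8 carries a methoxy group and one hydrogen, C4 is a carbonyl carbon, C3 carries one hydrogen, and C1 carries a cyclopentyl group. How large is the ring? Count C8, C4, C3 and C1 and you have four carbons, with a double bond between C3 and C1, so you are looking at a cyclobutenone. Notice the neighbours of C8: on one side the carbonyl carbon C4, on the other the alkene carbon C1. You also see that C8 is the one stereocentre of the ring, and that the cyclopentyl group stands on the alkene carbon next to it.

Now write the whole reaction down: `CO[C@H:8]1[C:4](=O)[CH:3]=[C:1]1C1CCCC1>>CO/[CH:8]=[C:1](/C1CCCC1)[CH:3]=[C:4]=O`. What has become of the ring? Follow the labels. In the product, `CO/[CH:8]=[C:1](\[CH:3]=[C:4]=O)C1CCCC1`, C4 and C8 share no bond, so the ring is open and you have a chain running C8, C1, C3, C4. Which bonds have changed? C4-C8 breaks, and it is the only bond lost. C1-C8 rises to a double bond. C3-C1 drops to a single bond. C4-C3 rises to a double bond. Look at the two ends of the chain. At one end C4 holds double bonds to C3 and to its oxygen: a ketene. At the other end C8 still has its methoxy group and its hydrogen and is now an alkene carbon, double-bonded to C1, which still bears the cyclopentyl group. The product is a vinylketene.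

How high is the pass from the ring to the chain? Energies are electronic, at B3LYP-D3(BJ)/def2-SVP; the barrier is counted from the minimum at the reactant end of the path; each number in a solvent rests on single points at the gas-phase geometries and is set against the gas phase; 0.5 kcal/mol or less counts as about the same. For this opening of the ring, the calculation gives a barrier of 33.9 kcal/mol in the gas phase. Acetonitrile raises the barrier by 1.6 kcal/mol in the conductor-like model and raises it by 2.2 kcal/mol in SMD. Toluene raises the barrier by 0.9 kcal/mol in the conductor-like model and raises it by 1.5 kcal/mol in SMD. In the conductor-like model the barrier comes out 0.7 kcal/mol higher in acetonitrile than in toluene. By charge is meant the IAO charge. The labelled atoms are C1, C3, C4 and C8, the carbons of the ring as drawn in the reactant: C4-C8 breaks, C4-C3 and C1-C8 each rise to a double bond, and C3-C1 drops to a single bond. Signs aside, the labelled atoms bear 0.13 e more charge at the transition state than at the reactant end of the path. In every 100 steps computed alike whose labelled atoms bear over 0.10 e more charge, signs aside, at the transition state, acetonitrile in the conductor-like model lowers the barrier in 64, raises it in 15 and leaves it about the same in 21: this step belongs to the 15 with the higher barrier; in SMD acetonitrile raises this step's barrier.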